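`CC(=O)C1CC[C:4](=[O+:2][O-:5])[CH2:1]C1`

When C1 hands H1 to O5, how far has each of the two bonds travelled at the saddle point? Let us put the step on the board as drawn: `CC(=O)C1CC[C:4](=[O+:2][O-:5])[CH2:1]C1>>CC(=O)[C@@H]1CC[C:4]([O:2][OH:5])=[CH:1]C1`. As drawn, from left to right, this step is a 1,4-shift of a hydrogen from the syn alkyl group of a carbonyl oxide to its end oxygen.

We read the left side. The ring has six members. C4 is a ring carbon, double-bonded to O2, and O2 carries the terminal O5; as drawn, O2 bears the formal positive charge and O5 the formal negative one. C1 is the ring methylene next to C4, and H1 is one of its hydrogens. An acetyl group stands on the ring carbon opposite C4.

Now the right side. H1-O5 forms and H1-C1 breaks. C1-C4 rises to a double bond, and C4-O2 drops to a single bond. How long are the two bonds to H1 at the saddle point, and where does this structure lie on the path?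

We mark the ends of the path on the board, with an H1-C1 distance of 1.11 Å at the reactant end of the path on one side and an H1-O5 distance of 0.97 Å at the product end of the path on the other. The optimised saddle point has H1-O5 at 1.40 Å and H1-C1 at 1.33 Å at the transition state, and it carries a single imaginary frequency of 1519i cm-1. To say how far each bond has come, we need a measure: the bond orders are of Wiberg's kind, in the IAO basis and the charges are IAO charges, at B3LYP-D3(BJ)/def2-SVP. H1-C1 stands at 43% of its change in bond order at the transition state, and H1-O5 stands at 39% of its change in bond order. H1-C1 and H1-O5 are about equally far along at the transition state. The saddle point is central, and the path has a single stage. The ring skeleton has its part in this, with a bond order of 1.31 for C1-C4 at the transition state and a bond order of 1.32 for C4-O2.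

Does H1 keep its charge on the way across? We find H1 with a charge of 0.15 e at the reactant end of the path and H1 with a charge of 0.24 e at the transition state. At the receiving end, the charges show O5 with a charge of -0.46 e at the reactant end of the path and O5 with a charge of -0.41 e at the transition state.

Now the climb, and a convention for it: unless the sentence names something else, read every energy as electronic energy at ωB97M-V/def2-TZVP on geometries from B3LYP-D3(BJ)/def2-SVP in the gas phase and every barrier as measured from the reactant at its lowest located minimum. The climb to this saddle point comes out as a barrier of 14.9 kcal/mol above the reactant at its lowest located minimum, in electronic energy at ωB97M-V/def2-TZVP//B3LYP-D3(BJ)/def2-SVP in the gas phase. Where does the step end? It closes with a -21.0 kcal/mol reaction energy between the reactant and the product, each at its lowest located minimum, in electronic energy at ωB97M-V/def2-TZVP//B3LYP-D3(BJ)/def2-SVP in the gas phase.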